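The bonds to be made, read off `CC[C:2]#[N+:3][CH2-:4].c1cncc([C:6]#[CH:8])c1>>CC[C:2]1=[N:3][CH2:4][CH:8]=[C:6]1c1cccnc1`, are C2-C6 and C4-C8, and no bond is drawn as broken outright.

As drawn, from left to right, this step is a 1,3-dipolar cycloaddition of a nitrile ylide to an alkyne.

What is the ylide? In `[CH2-:4][N+:3]#[C:2]CC` the reacting chain runs through C2, N3 and C4. C2 is triple-bonded to N3 and carries an ethyl group. N3 bears a formal positive charge, and C4, a methylene end, bears a formal negative charge.

What is the alkyne? The molecule `[CH:8]#[C:6]c1cccnc1` is a pyridine with an ethynyl group on the ring carbon meta to the ring nitrogen. C6 is the alkyne carbon that bears the pyridine ring; C8 is the terminal alkyne carbon and bears one hydrogen.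

What stands on the right? One molecule, `CCC1=NCC=C1c1cccnc1`, holds a new five-membered ring with one nitrogen in it.

How do the two sides connect? C2-C6 forms between the ethyl-bearing carbon and the pyridine-bearing alkyne carbon. C4-C8 forms between the methylene end and the terminal alkyne carbon. C6-C8, triple in the alkyne, is a double bond in the ring. The ylide's triple carbon-nitrogen link is drawn double in the ring, and the formal charges on N3 and C4 are gone. The ethyl group and the pyridine ring stand on adjacent ring atoms, C2 and C6.

Throughout this class two molecules become one; a reaction energy here is the product side's energy less the reactant side's, taken between the separate, relaxed molecules of the two sides; everything here is at B3LYP-D3(BJ)/def2-SVP in the gas phase, the geometries and harmonic frequencies too. This step's reaction energy is -92.4 kcal/mol in electronic energy and -86.8 kcal/mol with zero-point energy: a correction of +5.6 kcal/mol. The correction is a change in zero-point energy, the energy that every vibration keeps even at absolute zero: where two molecules join, part of their translation and rotation turns into new vibrations, which add to the product side's zero-point energy. Taking every class together, over 22,029 computed steps in which two molecules become one, none larger than 28 non-hydrogen atoms, the corrections have their median at +4.5 kcal/mol; +3.4 kcal/mol to +5.6 kcal/mol holds four in five; for a similar step of a class not counted here: add 4.5 kcal/mol to its electronic reaction energy; margin 1.1 kcal/mol. That margin comes from the classes counted, most of them cycloadditions, and holds less often outside them. +5.7 kcal/mol is the median correction of 296 counted steps of this one class; four in five of them lie from +5.4 kcal/mol to +6.4 kcal/mol; the step told here stands inside that range. Knowing the class sharpens the estimate: add 5.7 kcal/mol to the electronic reaction energy of a further step to reach the one with zero-point energy, margin 0.7 kcal/mol, as far as that range reaches from the median; what the margin covers is the correction's spread, not the error of a reaction energy. Worked on this step, the rule by the count of molecules gives -87.9 kcal/mol; computed: -86.8 kcal/mol; 1.1 kcal/mol apart, inside the count's margin of 1.1 kcal/mol. Worked with the class's median, -92.4 kcal/mol plus 5.7 kcal/mol comes to -86.7 kcal/mol, 0.1 kcal/mol from the computed -86.8 kcal/mol, inside the class's margin of 0.7 kcal/mol; of the two the class's rule lands nearer.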